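What is the barrier of this step, and how does its value depend on the kind of energy quoted for one and the same saddle point?

On the left of `c1ccc([N+:3](=[CH2:6])[O-:2])cc1.C[Se][CH:5]=[CH2:7]>>C[Se][C@@H:5]1[O:2][N:3](c2ccccc2)[CH2:6][CH2:7]1`, a phenyl group sits on N3, which also bears O2 and the methylene end C6, while a methylseleno group sits on C5, next to the methylene end C7. As drawn, from left to right, this step is a 1,3-dipolar cycloaddition of a nitrone to an alkene. Two bonds form, C6-C7 and O2-C5, and the product holds a five-membered ring of O2, N3, C6, C7 and C5. C6-N3 and C7-C5 each drop to a single bond.

From these structures, the forecaster reasoned that the selenium substituent would lower the barrier relative to the simplest unactivated alkenes. It thought the phenyl group on nitrogen would slightly reduce the reactivity of the nitrone. The forecaster expected that exchanging a carbon-carbon pi bond and the nitrone pi system for two new sigma bonds would release energy, and that lost conjugation with the phenyl ring would temper this.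

Now to the numbers. What follows is electronic energy at ωB97M-V/def2-TZVP on geometries from B3LYP-D3(BJ)/def2-SVP in the gas phase, with each barrier counted from the separated molecules, wherever nothing else is named. The path computed for this step runs through the endo saddle point. For the bare saddle point, the calculation gives a 9.3 kcal/mol barrier at ωB97M-V/def2-TZVP//B3LYP-D3(BJ)/def2-SVP in the gas phase, in electronic energy, above the separated molecules. The blind forecast of 21.0 kcal/mol for the barrier in electronic energy above the separated molecules at ωB97M-V/def2-TZVP//B3LYP-D3(BJ)/def2-SVP in the gas phase lies 11.7 kcal/mol over the calculated value.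

The next kinds of energy follow in turn, all for this same saddle point. With zero-point energy included, the step shows a 10.7 kcal/mol barrier at ωB97M-V/def2-TZVP//B3LYP-D3(BJ)/def2-SVP in the gas phase, in electronic energy with zero-point energy, above the separated molecules. The enthalpy of activation is the heat content of the saddle point minus that of the separated molecules, with zero-point energy and thermal motion included. Enthalpy gives a 10.3 kcal/mol barrier at ωB97M-V/def2-TZVP//B3LYP-D3(BJ)/def2-SVP in the gas phase, in enthalpy, above the separated molecules. Moving to free energy, the answer becomes a 23.3 kcal/mol barrier at ωB97M-V/def2-TZVP//B3LYP-D3(BJ)/def2-SVP in the gas phase, in free energy (harmonic, 1 atm), above the separated molecules. The treatment of the low modes then yields a 24.3 kcal/mol barrier at ωB97M-V/def2-TZVP//B3LYP-D3(BJ)/def2-SVP in the gas phase, in free energy (low modes after Grimme, 1 atm), above the separated molecules. Changing the standard state instead gives a 21.4 kcal/mol barrier at ωB97M-V/def2-TZVP//B3LYP-D3(BJ)/def2-SVP in the gas phase, in free energy (harmonic, 1 M), above the separated molecules. With both changes in place, the calculation arrives at a 22.4 kcal/mol barrier at ωB97M-V/def2-TZVP//B3LYP-D3(BJ)/def2-SVP in the gas phase, in free energy (low modes after Grimme, 1 M), above the separated molecules.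

Last comes where the step leads. The path ends with a reaction energy of -31.5 kcal/mol at ωB97M-V/def2-TZVP//B3LYP-D3(BJ)/def2-SVP in the gas phase, in electronic energy, between the minima at the two ends of the path. The geometry method alone yields a reaction energy of -26.5 kcal/mol at B3LYP-D3(BJ)/def2-SVP in the gas phase, in electronic energy, between the minima at the two ends of the path. The step also carries a reaction energy of -39.7 kcal/mol at ωB97M-V/def2-TZVP//B3LYP-D3(BJ)/def2-SVP in the gas phase, in electronic energy, between the separate, relaxed molecules of the two sides. For the overall energy change, the blind forecast of -25.0 kcal/mol for the reaction energy in electronic energy between the separate, relaxed molecules of the two sides at ωB97M-V/def2-TZVP//B3LYP-D3(BJ)/def2-SVP in the gas phase lies 14.7 kcal/mol over the calculated value.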